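`C[C:7](=[O:8])[C@@H:4](c1ccncc1)[SiH3:1]>>C/[C:7]([O:8][SiH3:1])=[CH:4]\c1ccncc1`

`C[Si](C)(C)C[C@@H:4]([C:7](C)=[O:8])[SiH3:1]>>C[Si](C)(C)C/[CH:4]=[C:7](\C)[O:8][SiH3:1]`

The two reactions drawn here belong to one class: read from left to right, each is a 1,3-shift of a silyl group from carbon to oxygen.

In the 4-pyridyl member and the (trimethylsilyl)methyl member alike, the reactant is a ketone: the carbonyl carbon C7 bears O8 and a methyl group and is joined to C4, which carries the silyl group through Si1 and one hydrogen. The same bonds change in both reactions: Si1-O8 forms and Si1-C4 breaks, C4-C7 rises to a double bond, and C7-O8 drops to a single bond. The three hydrogens on Si1 stay in place. The one group that is changed sits directly on C4, a reacting atom. In the 4-pyridyl member this group is a pyridine ring, attached through the carbon opposite the ring nitrogen. That ring has six atoms. In the (trimethylsilyl)methyl member the group is a methylene carbon bearing a trimethylsilyl group, so a second silicon atom, with three methyl groups of its own, is joined to C4 through that methylene. Neither group has a bond that forms or breaks. C4 is a stereocentre in each reactant and an alkene carbon in each product. The products are silyl enol ethers, with the silyl group on O8 and the changed group on the alkene carbon C4.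

The zero of both barriers is the reactant at its lowest located minimum; one set of geometries, from the gas phase, serves both media; the numbers compared are electronic energies at B3LYP-D3(BJ)/def2-SVP; no lower barrier is named where the two lie within 1.0 kcal/mol. In the gas phase the barrier is 26.4 kcal/mol for the 4-pyridyl member and 29.6 kcal/mol for the (trimethylsilyl)methyl member, a gap of 3.2 kcal/mol with the 4-pyridyl member as the lower. The 4-pyridyl member's barrier stands at 26.1 kcal/mol and the (trimethylsilyl)methyl member's at 30.0 kcal/mol in a conductor-like polarizable continuum model of acetonitrile; the 4-pyridyl member's is the lower by 3.9 kcal/mol. Set against the gas phase, the conductor-like model of acetonitrile moves the 4-pyridyl member's barrier by -0.3 kcal/mol and the (trimethylsilyl)methyl member's by +0.4 kcal/mol; with its sign, as the (trimethylsilyl)methyl member's barrier less the 4-pyridyl member's, the gap reads +3.2 kcal/mol and then +3.9 kcal/mol: a move of 0.7 kcal/mol. With 196 pairs of 185 reactions of this class counted, by size, the median move is 0.8 kcal/mol for a barrier and 0.5 kcal/mol for a gap, and eight gaps of ten move by 0.9 kcal/mol or less; the order that is called in the gas phase, in 127 pairs, stands in the conductor-like model of acetonitrile in 114, is turned round in none and is too close to call in 13; this pair is among those counted. Should a further pair of this class come up, take the gap in the gas phase as the estimate of the gap in the conductor-like model of acetonitrile, usually to within 0.9 kcal/mol; a barrier by itself moves by 0.8 kcal/mol in the median, more than a gap (0.5 kcal/mol) but less than twice as far; how true the continuum model is lies outside these numbers. The gap of this pair moves by 0.7 kcal/mol, which lies within the 0.9 kcal/mol that covers eight cases of ten; the pair's order holds: the 4-pyridyl member has the lower barrier in the gas phase and in the conductor-like model of acetonitrile.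

How often such an estimate holds was counted on some computed cases of the class; for further cases it may hold less often.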